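`C[Se@@:8](=[O:7])[CH2:3][CH2:1]c1ccoc1>>C[Se:8][OH:7].c1cc([CH:1]=[CH2:3])co1`

`CC(=O)N[CH2:1][CH2:3][Se@@:8](C)=[O:7]>>CC(=O)N[CH:1]=[CH2:3].C[Se:8][OH:7]`

Each of the two reactions drawn here, read from left to right, is a selenoxide syn elimination.

The single change between the two structures is the group on C1: the 3-furyl member carries a 3-furyl group there, bonded through a ring carbon, and the acetamido member carries an acetamido group, bonded through its nitrogen. The ring of the 3-furyl group has five atoms, one of them oxygen. The acetamido group is an acetyl unit on a nitrogen that also bears one hydrogen. Each reactant holds a two-carbon chain, C1 and C3, that ends at selenium: C3 is a methylene bonded to Se8, and Se8 bears a methyl group and the oxygen O7, drawn with a double bond. C1 bears the hydrogen H1. In both members H1-O7 forms, H1-C1 breaks and C3-Se8 breaks. C1-C3 rises to a double bond. The changed group thus stands on a reacting atom, one that loses its bond to H1. Each reaction gives two products. One, common to both members, has Se8 with its methyl group, singly bonded to O7, which now carries the former H1. The other is an alkene with a terminal methylene at C3 and the 3-furyl or acetamido group on C1.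

The geometries come from B3LYP-D3(BJ)/def2-SVP for both levels; the kind of energy and the medium stay the same throughout: electronic energy, in the gas phase; two barriers that lie 1.0 kcal/mol or less apart count as too close to call; a barrier means, for both members, the height above the reactant at its lowest located minimum.

For the 3-furyl member the barrier at B3LYP-D3(BJ)/def2-SVP is 19.6 kcal/mol, for the acetamido member it is 22.0 kcal/mol: the 3-furyl member has the lower barrier, by 2.4 kcal/mol.

The barriers at B3LYP-D3(BJ)/def2-TZVP are 21.6 kcal/mol for the 3-furyl member and 24.5 kcal/mol for the acetamido member, a gap of 2.9 kcal/mol with the 3-furyl member as the lower.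

The barriers move by +2.0 kcal/mol for the 3-furyl member and by +2.5 kcal/mol for the acetamido member between B3LYP-D3(BJ)/def2-SVP and B3LYP-D3(BJ)/def2-TZVP: the gap (the acetamido member's barrier less the 3-furyl member's) goes from +2.4 kcal/mol to +2.9 kcal/mol and so moves by 0.5 kcal/mol.

Over 62 counted pairs, made of 64 reactions of this class, the same change of level moves a barrier by 2.5 kcal/mol in the median and a pair's gap by 0.5 kcal/mol, sizes without sign; eight of ten gaps move by 1.0 kcal/mol or less; counted over the 48 pairs whose gap is called at B3LYP-D3(BJ)/def2-SVP: the same order at B3LYP-D3(BJ)/def2-TZVP in 43, the other order in none, too close to call in 5; this pair is one of those counted.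

As for a further pair of this class, the gap at B3LYP-D3(BJ)/def2-SVP stands for the gap at B3LYP-D3(BJ)/def2-TZVP, give or take 1.0 kcal/mol in eight cases of ten; the barriers themselves move at least twice as far: 2.5 kcal/mol in the median against 0.5 kcal/mol; these numbers leave aside how near either level comes to the truth.

Worked on this pair: a move of 0.5 kcal/mol, within the allowance of 1.0 kcal/mol; the pair's order holds: the 3-furyl member has the lower barrier at B3LYP-D3(BJ)/def2-SVP and at B3LYP-D3(BJ)/def2-TZVP.

How often such an estimate holds was counted on some computed cases of the class; for further cases it may hold less often.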